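One bond forms and two break in `CCC[CH2:1][C:7](=O)[CH:5]=[N+:6]=[N-:2]>>CCC[CH2:1][CH:5]=[C:7]=O.[N:6]#[N:2]`: C1-C5 forms, C1-C7 breaks and C5-N6 breaks. Two further changes lie in bonds that stay: C7-C5 rises to a double bond, and N6-N2, double in the reactant as drawn, is triple in the product.

What is the starting material? `CCC[CH2:1][C:7](=O)[CH:5]=[N+:6]=[N-:2]` is a ketone with a diazo group on one side of the carbonyl and a butyl chain on the other. C7 is the carbonyl carbon, and it carries the oxygen, the chain through its methylene carbon C1, and C5. C5 carries one hydrogen and N6. The formal charges sit on the nitrogens, plus on N6 and minus on N2.

What happens to the chain? C1 starts on C7 and ends on C5. The other three carbons of the chain keep their bonds as drawn.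

What becomes of the nitrogens? C5-N6 breaks, and N6 and N2 leave as the uncharged nitrogen molecule `N#N`.

What is left at the two carbons? C5 has lost its double bond to N6 and C7 has lost C1, so each has a gap to fill. The new bond C1-C5 fills part of the gap at C5, and the double bond C7-C5 fills the rest of it and the gap at C7. The product `CCC[CH2:1][CH:5]=[C:7]=O` is a ketene: C7 holds double bonds to oxygen and to C5, and C5 holds its hydrogen, C1 and C7.

What stays in place? The carbon-oxygen bond at C7 is drawn double on both sides of the arrow, and C5 keeps its hydrogen.

The drawing puts five changing bonds into one step, with one saddle point between the diazo ketone and the two products. How high is that saddle point?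

Each number in a solvent rests on single points at the gas-phase geometries, in electronic energy at B3LYP-D3(BJ)/def2-SVP, and is set against the gas phase; the barrier is counted from the minimum at the reactant end of the path; up to 0.5 kcal/mol counts as about the same. The calculation finds a barrier of 43.9 kcal/mol in the gas phase.

Acetonitrile lowers the barrier by 0.8 kcal/mol in the conductor-like model and lowers it by 0.2 kcal/mol in SMD: the second counts as about the same as in the gas phase. Toluene lowers the barrier by 0.5 kcal/mol in the conductor-like model and raises it by 0.6 kcal/mol in SMD: the first counts as about the same as in the gas phase. Acetonitrile and toluene leave the barrier about where the other does, 0.3 kcal/mol apart, both in the conductor-like model.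

By charge is meant the IAO charge. The labelled atoms are C1, C5, C7, N6 and N2 as drawn: C1-C5 forms, C1-C7 and C5-N6 break, C7-C5 rises to a double bond, and N6-N2 is double in the reactant and triple in the product. The labelled atoms bear 0.35 e less charge, whatever its sign, at the transition state than at the reactant end of the path. Of every 100 steps computed alike whose labelled atoms bear over 0.10 e less charge, signs aside, at the transition state, acetonitrile in the conductor-like model lowers the barrier in 31, leaves it about the same in 36 and raises it in 33: this step is one of the 31 with the lower barrier; in SMD acetonitrile leaves this step's barrier about the same. B3LYP-D3(BJ)/def2-SVP puts this step's gas-phase barrier too high: on the same geometries ωB97M-V/def2-TZVP gives 33.6 kcal/mol.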